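Let us begin with what we can read off the board. Here is the ethyl case as drawn: `CC[CH:7]=[N+:8]=[N-:4].CC(C)[C:2]#[CH:1]>>CC[C@H:7]1[N:8]=[N:4][CH:1]=[C:2]1C(C)C`. On the alkyne, C2 carries the isopropyl group and C1 carries a hydrogen. On the diazo partner, C7 carries a hydrogen and the ethyl group, and N8 sits between C7 and the terminal nitrogen N4. C7-C2 forms and N4-C1 forms, so a ring of five atoms closes.

Now we make one change. We swap the ethyl group for a methoxycarbonyl group and get the diazo partner `COC(=O)[CH:7]=[N+:8]=[N-:4]`, while the alkyne `C#CC(C)C` stays on the board. The group that varies sits directly on C7, an atom that gains a bond.

From the structures alone, what would one expect? The forecaster reasoned that the ethyl group would be a weak donor and would make the dipole more nucleophilic. It reasoned that the methoxycarbonyl group would pull electron density out of C7 and reduce that nucleophilicity. The forecaster expected a mismatch with the isopropyl alkyne that should raise the barrier. The forecaster concluded that the ethyl member would have the lower barrier. It also guessed a size for the gap between the two members.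

The level is ωB97M-V/def2-TZVP//B3LYP-D3(BJ)/def2-SVP in the gas phase and the energies are given in electronic energy, unless something else is named; a barrier is counted from the separated molecules. The blind forecast that the ethyl member would have the lower barrier holds: the barrier in electronic energy above the separated molecules at ωB97M-V/def2-TZVP//B3LYP-D3(BJ)/def2-SVP in the gas phase for the methoxycarbonyl member, 20.0 kcal/mol, is higher than that for the ethyl member, 15.8 kcal/mol. As for the size of the gap, the blind forecast of 3.5 kcal/mol for the gap by which the ethyl member would lie below the other, both barriers taken in electronic energy above the separated molecules at ωB97M-V/def2-TZVP//B3LYP-D3(BJ)/def2-SVP in the gas phase, came out 0.7 kcal/mol too small, which counts as a hit. On the board we write the difference plainly: the barrier in electronic energy above the separated molecules at ωB97M-V/def2-TZVP//B3LYP-D3(BJ)/def2-SVP in the gas phase of the ethyl member lies 4.2 kcal/mol below that of the methoxycarbonyl member. We also write a second pair of barriers on the board: the barrier in electronic energy above the separated molecules at B3LYP-D3(BJ)/def2-SVP in the gas phase for the ethyl member, 12.3 kcal/mol, is lower than that for the methoxycarbonyl member, 15.4 kcal/mol.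

What do the two transition states look like? The charges are IAO charges and the bond orders are of Wiberg's kind, in the IAO basis, at B3LYP-D3(BJ)/def2-SVP. The transition state of the methoxycarbonyl member is s-trans: the carbonyl oxygen lies on the side of its bond to C7 away from the double bond C7-N8. The change sits on C7, and C7-C2 is the new bond at that atom. The two members are about the same in the C7-C2 distance and the charge on C1, all at the transition state. The other new bond is N4-C1, at the opposite end of the diazo partner. N4-C1 at the transition state of the methoxycarbonyl member, 2.19 Å, is shorter than that bond at the transition state of the ethyl member, 2.31 Å. Within the methoxycarbonyl member, at the transition state of the methoxycarbonyl member, C7-C2 and N4-C1 are about equally far along. Along the path as a whole, the transition state is early in both members.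

Now the charges on the reacting atoms, starting again at C7. The charge on C7 at the transition state of the ethyl member, -0.14 e, is more positive than that at the transition state of the methoxycarbonyl member, -0.18 e. At the opposite end of the diazo partner, the charge on N4 at the transition state of the ethyl member, -0.10 e, is more negative than that at the transition state of the methoxycarbonyl member, -0.05 e. On the alkyne side, the charge on C2 at the transition state of the ethyl member, -0.07 e, is more negative than that at the transition state of the methoxycarbonyl member, -0.04 e.

Where does each reaction end? The product ring is `CC[C@H]1N=NC=C1C(C)C` for the ethyl member and `COC(=O)[C@@H]1N=NC=C1C(C)C` for the methoxycarbonyl member. The reaction energy in electronic energy between the separate, relaxed molecules of the two sides at ωB97M-V/def2-TZVP//B3LYP-D3(BJ)/def2-SVP in the gas phase for the methoxycarbonyl member, -48.1 kcal/mol, is higher than that for the ethyl member, -59.1 kcal/mol.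

Does the barrier go along with the N4-C1 distance at the transition state?

In this pair the lower barrier in electronic energy above the separated molecules at ωB97M-V/def2-TZVP//B3LYP-D3(BJ)/def2-SVP in the gas phase goes with the longer N4-C1 distance at the transition state.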